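Let us put on the board what the forecaster could see, and what not. It had the two drawn molecules, the list of bonds that change, the method and the question; no energy, no length, no charge. The whole step is `[H]/N=[CH:1]\[CH:9]=N\[H].N[NH2:4]>>N=[CH2:9].[H]/N=[CH:1]\[NH:4]N`. To fix the names, partner A is `N[NH2:4]`, which bears H4 and N4, and partner B is `[H]/N=[CH:1]\[CH:9]=N\[H]`, which bears C1 and C9.

From the drawing alone we can read the bookkeeping. N4-C1 forms and H4-C9 forms, while N4-H4 breaks and C9-C1 breaks. The four reacting atoms close a ring of four atoms at the transition state. The products are `C=N` and `[H]/N=C\NN`.

Now the reasoning from the structures. The forecaster reasoned that a ring of four would leave the orbitals without comfortable overlap, and it reasoned that this alone should make the barrier exceed that of a simple nucleophilic addition. The forecaster thought the groups would give some help. It reasoned that C1 should be somewhat electrophilic through conjugation, and that the neighbouring lone pair should make the attacking nitrogen a good nucleophile. Against that, the forecaster argued that a carbon-carbon bond would have to be cut along with a nitrogen-hydrogen bond that it judged not especially acidic. On the geometry, it expected the carbon-carbon bond to be clearly stretched from its single-bond length. It also expected the nitrogen-hydrogen bond to be lengthened, with the hydrogen leaning toward C9. The forecaster concluded that the changes would be spread over four centres, so that the transition state should be central.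

We turn to the optimised saddle point, bond by bond. The carbon-carbon bond goes from C9-C1 measuring 1.50 Å at the reactant end of the path to C9-C1 measuring 2.40 Å at the transition state. On this distance, the forecast of 2.05 Å for C9-C1 came out 0.35 Å too short. For the bond to hydrogen we find N4-H4 measuring 1.02 Å at the reactant end of the path and N4-H4 measuring 1.06 Å at the transition state. The forecast of 1.30 Å for N4-H4 came out 0.24 Å too long. The two new contacts appear as N4-C1 measuring 1.54 Å and H4-C9 measuring 1.92 Å.

How far has each bond come? A word on definitions: by bond order is meant the Wiberg bond order in the IAO basis, by charge the IAO charge, at B3LYP-D3(BJ)/def2-SVP. For the heavy atoms, C9-C1 stands at 77% of its change in bond order at the transition state, and N4-C1 stands at 68% of its change in bond order. For the hydrogen, N4-H4 stands at 22% of its change in bond order, and H4-C9 stands at 14% of its change in bond order. Over the whole set, on average the four forming and breaking bonds stand at 45% of their change in bond order. As to where the saddle point lies, the blind forecast that the transition state would be central holds: the transition state is central.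

The sequence along the path is worth a line on the board. Along the path C9-C1 changes before N4-H4, and along the path N4-C1 changes before H4-C9. For the hydrogen itself, along the path N4-H4 and H4-C9 change together. The vibration at the saddle point has a single imaginary frequency of 543i cm-1, and of the stretching of the four forming and breaking bonds in the imaginary mode, H4-C9 makes up 85%.

Where do the electrons go? In the computed charges, partner A has given up 0.47 e of charge at the transition state. On the departing carbon we see C9 with a charge of 0.03 e at the reactant end of the path and C9 with a charge of -0.32 e at the transition state. The attacking nitrogen shows N4 with a charge of -0.44 e at the reactant end of the path and N4 with a charge of -0.14 e at the transition state.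

Only now do we ask about energy, and we need a convention: what follows is electronic energy at ωB97M-V/def2-TZVP on geometries from B3LYP-D3(BJ)/def2-SVP in the gas phase wherever nothing else is named, with each barrier counted from the complex of the two partners. Splitting the transition state into its two bent pieces, the electronic distortion energy of partner A at B3LYP-D3(BJ)/def2-SVP in the gas phase, 8.8 kcal/mol, is smaller than that of partner B, 97.7 kcal/mol. Set against this stands an electronic interaction energy of -47.6 kcal/mol between the two distorted partners at the transition state at B3LYP-D3(BJ)/def2-SVP in the gas phase. The step as a whole has a reaction energy of -7.1 kcal/mol in electronic energy between the minima at the two ends of the path at ωB97M-V/def2-TZVP//B3LYP-D3(BJ)/def2-SVP in the gas phase. How high is the climb? The calculation arrives at a barrier of 72.4 kcal/mol in electronic energy above the complex of the two partners at ωB97M-V/def2-TZVP//B3LYP-D3(BJ)/def2-SVP in the gas phase. The blind forecast of 50.0 kcal/mol for the barrier in electronic energy above the complex of the two partners at ωB97M-V/def2-TZVP//B3LYP-D3(BJ)/def2-SVP in the gas phase came out 22.4 kcal/mol too low.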